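Let us put the step on the board: `c1c(ccc(Cl)c1)[C@H](/[CH:7]=[C:5](/c1c(cccc1)N)[O:3][CH2:1][CH:9]=[CH2:6])S(=O)(c1ccccc1)=O>>[C@@H](c1ccc(Cl)cc1)([C@H:7]([C:5](=[O:3])c1c(N)cccc1)[CH2:6][CH:9]=[CH2:1])S(c1ccccc1)(=O)=O`.

Seeing these structures, the forecaster thought that C1-O3 would break as C6-C7 formed, in one concerted step. The step is a Claisen shift of an allyl enol ether. Reading the labels, we find O3 between C5 and C1 in the reactant, with C6 as the terminal alkene carbon of the allyl chain. In the product, C6 is bonded to C7 and C5 bears a carbonyl group. So C1-O3 breaks and C6-C7 forms. C5-C7 becomes a single bond and O3-C5 rises to a double bond. C9-C1 turns into a double bond and C6-C9 drops to a single bond.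

For the height of the step, the forecaster reasoned from the barrier of the parent reaction. It reasoned that the aminophenyl group on C5 would stabilise the developing fragment, loosen the transition state and lower the barrier. It also expected part of the ring's conjugation in the reactant to be lost. The forecaster expected the substituent on C7 to hinder the approach of C6 somewhat. It thought that the sulfonyl group would offer no great help. Contact between the amino group and O3 might stabilise the reactant and offset part of the lowering. The forecaster concluded that a net lowering would remain.

For the geometry, the forecaster expected bond breaking to dominate the transition state. It reasoned that C1-O3 would be stretched beyond the parent's value because the substituent on C5 would favour a looser structure. It expected C6-C7 to be long, with the substituent on C7 keeping it from being any shorter.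

We turn to the calculation. Behind both energies and geometries stands a neural network potential named OrbMol v2. Energies are gas-phase electronic energy, measured from the minimum at the start of the path, except where stated.

How high is the step? The calculation gives it a 29.6 kcal/mol barrier. The blind forecast of 27.0 kcal/mol for the barrier turned out 2.6 kcal/mol too low. For the step as a whole we have a reaction energy of -21.2 kcal/mol, between the two end minima. One starting conformer stands behind the barrier.

Now we look at the bonds themselves. Bond orders are Wiberg values, from GFN2-xTB. Around the oxygen and C7, the saddle point shows a C5-C7 bond order of 1.40 in the transition state and an O3-C5 bond order of 1.33. In the allyl chain, we read a C9-C1 bond order of 1.37 and a C6-C9 bond order of 1.55. The two bonds marked for breaking and forming show a C1-O3 bond order of 0.45 and a C6-C7 bond order of 0.31.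

On the lengths, we take the breaking bond, with C1-O3 measuring 1.44 Å at the path's start and C1-O3 measuring 1.91 Å at the saddle point. The guess of 2.00 Å for C1-O3 came out 0.09 Å too long. The new bond comes next, with C6-C7 at 1.55 Å at the end of the path and C6-C7 measuring 2.29 Å at the saddle point. The guess of 2.35 Å for C6-C7 lay 0.06 Å too long. The potential was fitted to ωB97M-V in def2-TZVPD. A shift fitted to DFT on like steps lowered the energy of the saddle point by three tenths of a kcal/mol.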